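Diazomethane, a methylene group bound to two nitrogen atoms in a row, meets an enal: a carbon-carbon double bond with an ethyl group at one end and an aldehyde group at the other.

`[CH2:2]=[N+:6]=[N-:8].CC/[CH:9]=[CH:3]/C=O>>CC[C@@H:9]1[N:8]=[N:6][CH2:2][C@H:3]1C=O`

As drawn, C2-C3 forms and N8-C9 forms, which closes a ring of five atoms, and C3-C9 and C2-N6 each drop to a single bond. In the calculation, at the reactant end of the path the two partners lie side by side in one complex.

The Wiberg bond orders (IAO basis, at B3LYP-D3(BJ)/def2-SVP) of the bonds that change, each at the reactant end of the path, at the transition state and at the product end: C2-C3 0.00, 0.33, 0.98; N8-C9 0.00, 0.35, 0.97; C2-N6 1.48, 1.32, 0.99; C3-C9 1.81, 1.47, 0.95; N6-N8 2.33, 2.25, 1.98.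

C2-C3 joins the methylene carbon of diazomethane to the alkene carbon that bears the aldehyde group. At the saddle point, the transition state has a single imaginary frequency of 440i cm-1; of the stretching of the two forming bonds in that mode C2-C3 makes up the largest share, 62%.

Atom by atom, the IAO charge, at B3LYP-D3(BJ)/def2-SVP, in e at the reactant end of the path, the transition state, the product end: C2 -0.42, -0.26, -0.18; N6 0.22, 0.12, -0.10; N8 -0.17, -0.09, -0.10; C3 -0.20, -0.21, -0.19; C9 -0.06, -0.11, -0.03.

N6 is the middle atom of diazomethane, drawn with a formal positive charge between the methylene carbon and the end nitrogen. The computed charges show that among the labelled atoms N6 has become more negative by 0.10 e on the way to the transition state, more than any other.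

C2 is the methylene carbon, bound to two hydrogen atoms and to N6 in the starting molecule. On the other side of the count, the largest shift toward positive charge among the labelled atoms on the way to the transition state is C2's: 0.16 e.

By the transition state about half of the shift in charge on the labelled atoms has taken place.

Reactant end of the path, transition state, product end: in that order, the sum of the Wiberg orders of the changing bonds that end at one atom: N6 (C2-N6 and N6-N8): 3.81, 3.57, 2.97, the transition state's neither the lowest nor the highest of the three by as much as 0.10; C2 (C2-C3 and C2-N6): 1.48, 1.65, 1.97, the transition state's neither the lowest nor the highest of the three by as much as 0.10.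

For the ring closure of diazomethane onto the enal the calculation gives a barrier of 15.0 kcal/mol in electronic energy above the separated molecules at ωB97M-V/def2-TZVP//B3LYP-D3(BJ)/def2-SVP in the gas phase.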